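`C[C:3](C)=[S+:7][O-:9].C[C:6]#[C:8]c1ncco1`

What does swapping the ethyl group on C8 of the alkyne for an oxazol-2-yl ring do to the barrier of this ring closure?

Let us begin with the drawing: `C[C:3](C)=[S+:7][O-:9].C[C:6]#[C:8]c1ncco1>>C[C:3]1(C)[S:7][O:9][C:8](c2ncco2)=[C:6]1C`. The molecule `C[C:3](C)=[S+:7][O-:9]` has two methyl groups on C3, and sulfur S7 links C3 to O9. The alkyne `C[C:6]#[C:8]c1ncco1` has a methyl group on C6 and the oxazol-2-yl ring on C8. Its counterpart in the other member is `CC[C:8]#[C:6]C`, with a methyl group on C6 and an ethyl group on C8. Two bonds form, C3-C6 and O9-C8, and the product `C[C:3]1(C)[S:7][O:9][C:8](c2ncco2)=[C:6]1C` holds a five-membered ring of C3, S7, O9, C8 and C6. So the one change stands directly on C8, an atom that gains a bond, and right next to C6, the other alkyne carbon that gains one.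

From these structures the forecaster reasoned that the closure would be uneven and would leave negative character on C8 while O9 was still approaching. It reasoned that an ethyl group would do nothing to stabilize that character. The forecaster argued that conjugation with the oxazol-2-yl ring would lower the empty orbital of the triple bond and spread out charge on C8. It expected the ring to polarize the triple bond toward attack of C3 at C6. The forecaster concluded that the oxazol-2-yl member would have the lower barrier and guessed a size for the gap.

Unless something else is named, an energy here is an electronic energy at ωB97M-V/def2-TZVP on geometries from B3LYP-D3(BJ)/def2-SVP in the gas phase, and a barrier is counted from the complex of the two partners. The blind forecast that the oxazol-2-yl member would have the lower barrier does not hold: the barrier in electronic energy above the complex of the two partners at ωB97M-V/def2-TZVP//B3LYP-D3(BJ)/def2-SVP in the gas phase for the ethyl member, 30.4 kcal/mol, is lower than that for the oxazol-2-yl member, 32.0 kcal/mol. On the size of the gap, the blind forecast of 3.0 kcal/mol for the gap by which the oxazol-2-yl member would lie below the other, both barriers taken in electronic energy above the complex of the two partners at ωB97M-V/def2-TZVP//B3LYP-D3(BJ)/def2-SVP in the gas phase, came out 4.6 kcal/mol too large. Written as one difference, the barrier in electronic energy above the complex of the two partners at ωB97M-V/def2-TZVP//B3LYP-D3(BJ)/def2-SVP in the gas phase of the oxazol-2-yl member lies 1.6 kcal/mol above that of the ethyl member.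

Now to the transition state of each member, where the reacting atoms form a ring of five atoms. Bond orders are Wiberg bond orders in the IAO basis, at B3LYP-D3(BJ)/def2-SVP. The group stands on C8, and the bond closing at that atom is O9-C8. For this bond, the share of its change in bond order that O9-C8 has made at the transition state of the oxazol-2-yl member, 22%, is smaller than that at the transition state of the ethyl member, 28%. In distance, O9-C8 at the transition state of the oxazol-2-yl member, 2.28 Å, is longer than that bond at the transition state of the ethyl member, 2.14 Å.

The next bond to ask about is C3-C6, at the neighbouring carbon C6. There, the share of its change in bond order that C3-C6 has made at the transition state of the oxazol-2-yl member, 40%, is larger than that at the transition state of the ethyl member, 34%. As a distance, C3-C6 at the transition state of the ethyl member, 2.27 Å, is longer than that bond at the transition state of the oxazol-2-yl member, 2.15 Å. Inside the oxazol-2-yl member, C3-C6 is further along than O9-C8 at the transition state of the oxazol-2-yl member. On the position along the path, the transition state is early in both members. Where the step ends, the reaction energy in electronic energy between the minima at the two ends of the path at ωB97M-V/def2-TZVP//B3LYP-D3(BJ)/def2-SVP in the gas phase for the oxazol-2-yl member, -40.7 kcal/mol, is lower than that for the ethyl member, -38.4 kcal/mol.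

Does the C3-C6 distance at the transition state go along with the barrier in this pair?

In this pair the lower barrier in electronic energy above the complex of the two partners at ωB97M-V/def2-TZVP//B3LYP-D3(BJ)/def2-SVP in the gas phase goes with the longer C3-C6 distance at the transition state.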